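`C/[C:8]([NH:2][CH2:7]O)=[NH+:3]/[CH2-:9]`

Student: If I quote a barrier for this rearrangement, how far does the number depend on the level at which it was evaluated?

Tutor: Begin with the bonds. C7-C9 forms and C7-N2 breaks, and that is the whole of the skeletal change. In the reactant `C/[C:8]([NH:2][CH2:7]O)=[NH+:3]/[CH2-:9]` the methylene carbon C7 carries the hydroxyl group and is bonded to N2. N2 is bonded to C8, which also carries a methyl group and is drawn with a double bond to the positively charged N3. On N3 sits C9, a methylene end with a formal negative charge. In the product `[H]/[N:2]=[C:8](\C)[NH:3][CH2:9][CH2:7]O` C7 has left N2 and is bonded to C9. The hydroxymethyl unit has therefore moved from one nitrogen of the amidine frame to the carbon on the other nitrogen. In the drawing C8-N2 rises to a double bond, C8-N3 drops to a single bond, and the formal charges on N3 and C9 are gone.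

The saddle point and the minima on both sides of it were optimised once. The other levels are single points on those same structures. Two questions are open. What does going to each of the other levels do to the barrier? How high is the barrier at each of them?

A convention comes before any energy: the level is B3LYP-D3(BJ)/def2-SVP in the gas phase and the energies are given in electronic energy, unless something else is named; a barrier is counted from the minimum at the reactant end of the path.

Take the shifts one level after another. Set against B3LYP-D3(BJ)/def2-SVP, M06-2X/def2-TZVP//B3LYP-D3(BJ)/def2-SVP raises the barrier, counted from the minimum at the reactant end of the path, by 1.2 kcal/mol, both in electronic energy in the gas phase. Then the next level: set against B3LYP-D3(BJ)/def2-SVP, ωB97M-V/def2-TZVP//B3LYP-D3(BJ)/def2-SVP moves the barrier, counted from the minimum at the reactant end of the path, by 0.5 kcal/mol, which counts as about the same, both in electronic energy in the gas phase.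

Now the barriers themselves, in the same order of levels: the barrier in electronic energy above the minimum at the reactant end of the path in the gas phase, always with the saddle point and the minima on both sides as optimised at B3LYP-D3(BJ)/def2-SVP, comes to 38.3 kcal/mol at B3LYP-D3(BJ)/def2-SVP, 39.5 kcal/mol at M06-2X/def2-TZVP and 38.8 kcal/mol at ωB97M-V/def2-TZVP.

The reaction energies remain. At the geometry's own level the calculation gives a reaction energy of -49.5 kcal/mol in electronic energy between the minima at the two ends of the path at B3LYP-D3(BJ)/def2-SVP in the gas phase. The single points on the two end minima yield a reaction energy of -52.6 kcal/mol in electronic energy between the minima at the two ends of the path at M06-2X/def2-TZVP//B3LYP-D3(BJ)/def2-SVP in the gas phase. For the third level the result is a reaction energy of -55.2 kcal/mol in electronic energy between the minima at the two ends of the path at ωB97M-V/def2-TZVP//B3LYP-D3(BJ)/def2-SVP in the gas phase.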